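`[cH:7]1[c:6](c(C(=O)Nc2cc(Cl)c(Cl)cc2)cc[c:1]1Nc1nc(N2C[C@H](N)C[C@H](N)C2)nc(n1)N1C[C@H](N)C[C@H](N)C1)O.[CH3:2]`

How high is the barrier for this step, and how far apart are C7 and C2 in the transition state: `[cH:7]1[c:6](c(C(=O)Nc2cc(Cl)c(Cl)cc2)cc[c:1]1Nc1nc(N2C[C@H](N)C[C@H](N)C2)nc(n1)N1C[C@H](N)C[C@H](N)C1)O.[CH3:2]>>c1cc(Cl)c(Cl)cc1NC(C1[C:6](O)[C@@H:7]([C:1](=CC=1)Nc1nc(nc(n1)N1C[C@@H](N)C[C@@H](N)C1)N1C[C@@H](C[C@@H](C1)N)N)[CH3:2])=O`?

On seeing these structures the forecaster pictured a carbon-centred radical attacking the ring at C7. The step is an addition of a small carbon radical to a ring carbon of a six-membered aromatic ring. You can read the site off the drawing: C7 carries a hydrogen and lies between C1, which bears the nitrogen linked to the triazine ring, and C6, which bears the hydroxyl group. One new bond appears in the drawing, and that is C7-C2.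

Now let us follow the reasoning patiently. The forecaster reasoned that the new carbon-carbon sigma bond should make the step exothermic. It expected a barrier all the same because aromatic stabilisation would have to be given up. The forecaster argued that the unpaired electron in the adduct would spread over C1, C6 and the ring carbon para to C7. It reasoned that the nitrogen on C1 and the oxygen on C6 would stabilise that spin. The forecaster judged that this should bring the barrier slightly below that of plain benzene. It thought the methyl radical would get no polar help at this site. The forecaster reasoned that bringing two separate species together would add a free-energy cost to the electronic barrier. That cost was expected to come from lost translational and rotational entropy. For the geometry the forecaster expected an early transition state. It pictured the methyl carbon staying far from the ring and only slightly pyramidalised.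

Now we can turn to the calculation. Gas-phase free energy (low modes treated after Grimme, at 298 K and 1 atm) is meant, measured from the separated molecules. Behind energies and geometries stands OrbMol v2 (a neural network potential).

So to the height you asked about: this step has a 17.1 kcal/mol barrier. The blind guess of 16.0 kcal/mol for the barrier came out 1.1 kcal/mol too low. The drawn step also has a reaction energy that comes to -5.2 kcal/mol between the isolated, relaxed molecules of the two sides. One initial conformer underlies the barrier.

Let us take the geometry slowly, beginning with the two ring bonds beside the attacked carbon. The calculation yields C6-C7 measuring 1.39 Å at the path's start and C1-C7 at 1.39 Å at the reactant end of the path. Next come C6-C7 at 1.41 Å at the saddle and C1-C7 at 1.41 Å at the saddle. Then come C6-C7 at 1.50 Å at the product end of the path, C1-C7 at 1.50 Å at the end of the path and C7-C2 at 1.55 Å in the path's last minimum.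

That leaves the distance you asked about. The optimised structure has a C7-C2 separation of 2.18 Å at the transition state. The forecast of 2.29 Å for C7-C2 was 0.11 Å too long. The potential imitates ωB97M-V in def2-TZVPD. To agree with DFT on steps of this kind, the energy of the separated reactants was raised by four tenths of a kcal/mol.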